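A forecaster looking at this step could see the structures, the bonds that change, the level of theory and the medium, and no number of the calculation was in view. The reaction as drawn is `OC[CH:8]=[O:4].C[CH:2](C)[CH2:3][OH:7]>>C[CH:2](C)[CH:8](CO)[OH:4].[O:7]=[CH2:3]`. Here partner A is `C[CH:2](C)[CH2:3][OH:7]`, which bears C2, C3, O7 and H7, and partner B is `[O:4]=[CH:8]CO`, which bears O4 and C8. In partner A, C2 bears two methyl groups and is joined to C3, C3 carries O7, and O7 carries H7. In partner B, C8 carries the hydroxymethyl group and is double-bonded to O4. C2-C8 forms and H7-O4 forms, while C2-C3 breaks and O7-H7 breaks. C3-O7 rises to a double bond and C8-O4 drops to a single bond. The reacting atoms H7, O4, C8, C2, C3 and O7 form a ring of six atoms at the transition state, and C3 and O7 leave as a separate molecule, `C=O`.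

The forecaster pictured one cyclic motion that would carry H7 across to O4 as C2 moved from C3 to C8. It reasoned that C2 would have to be partly bonded to both C3 and C8 at the transition state. The forecaster thought that this carbon transfer would be the costly part, because a carbon atom should delocalize poorly across two partners compared with a hydrogen. The transfer of the hydrogen was expected to be cheap, and the hydroxymethyl group on C8 was expected to give little electronic help. The forecaster judged that the barrier should be eased slightly by the hydrogen transfer between the two oxygens and by the developing carbonyl of the departing fragment. The forecaster reasoned that the step should be mildly uphill, because a substituted aldehyde carbonyl would be exchanged for the weaker carbonyl of formaldehyde. That should place the transition state near the middle of the path, with H7 roughly equidistant from O7 and O4. The forecaster expected the two partial oxygen-hydrogen distances to be essentially symmetric, with the breaking one slightly the longer.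

In the calculation, the path runs in one stage, and the saddle point has a single imaginary frequency of 657i cm-1. The height of this saddle point comes next. Barriers are counted from the separated molecules; unless something else is named they are given in electronic energy, in the gas phase, at M06-2X/def2-TZVP//B3LYP-D3(BJ)/def2-SVP. With the saddle point and the minima on both sides kept as optimised at B3LYP-D3(BJ)/def2-SVP, the barrier in electronic energy above the separated molecules in the gas phase comes to 64.5 kcal/mol at B3LYP-D3(BJ)/def2-SVP, 76.6 kcal/mol at ωB97M-V/def2-TZVP and 74.8 kcal/mol at M06-2X/def2-TZVP. The blind forecast of 48.0 kcal/mol for the barrier in electronic energy above the separated molecules at M06-2X/def2-TZVP//B3LYP-D3(BJ)/def2-SVP in the gas phase was 26.8 kcal/mol too low.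

Attention moves to H7 and its new partner. Partner B finishes with H7-O4 at 0.97 Å at the product end of the path, and the saddle point holds H7-O4 at 1.07 Å at the transition state. The forecast of 1.20 Å for H7-O4 was 0.13 Å too long. On the side of the alcohol, partner A enters with O7-H7 at 0.97 Å at the reactant end of the path, and the saddle point holds O7-H7 at 1.36 Å at the transition state. The forecast of 1.22 Å for O7-H7 was 0.14 Å too short. The carbon skeleton begins with C2-C3 at 1.53 Å at the reactant end of the path, and the saddle point has C2-C3 at 2.17 Å at the transition state. Beside it stands C2-C8 at 2.36 Å, and the path closes on C2-C8 at 1.54 Å at the product end of the path. In the motion across the saddle point, of the stretching of the four forming and breaking bonds in the imaginary mode, O7-H7 makes up 56%.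

For the frontier orbitals, the gap from the HOMO of partner A to the LUMO of partner B at B3LYP-D3(BJ)/def2-SVP, 6.1 eV, is smaller than the gap from the HOMO of partner B to the LUMO of partner A at B3LYP-D3(BJ)/def2-SVP, 8.8 eV. By bond order is meant the Wiberg bond order in the IAO basis, by charge the IAO charge, at B3LYP-D3(BJ)/def2-SVP. Between the partners, partner A has given up 0.04 e of charge at the transition state, and partner B has taken up 0.04 e of charge at the transition state. The ring bonds come next, and the bond order of H7-O4 at the transition state, 0.58, is larger than that of C2-C8, 0.33, while the bond order of C2-C3 at the transition state, 0.46, is larger than that of O7-H7, 0.27. The two carbon-oxygen bonds of the ring have a C3-O7 bond order of 1.39 at the transition state and a C8-O4 bond order of 1.38. For the carbon skeleton, C2-C8 stands at 34% of its change in bond order, and C2-C3 stands at 53% of its change in bond order. For the oxygen-hydrogen pair, H7-O4 stands at 69% of its change in bond order, and O7-H7 stands at 72% of its change in bond order. On average the four forming and breaking bonds stand at 57% of their change in bond order. The blind forecast that the transition state would be central holds: this is a central transition state.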